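A: Here is the step, a thienyl chromanone meeting an iridium complex: `Cc1ccc2c(c1)[C:3](=[O:4])C[C@H](c1cccs1)O2.[IrH+:1]<-1<-2<-3<-45(<-[NH:5](CC[O:7]5)C)<-[cH]5[cH]1[cH]2[cH]3[cH-]54>>Cc1ccc2c(c1)[C@H:3]([OH:4])C[C@H](c1cccs1)O2.[Ir+:1]<-1<-2<-3<-45(<-[cH]6[cH]1[cH-]4[cH]2[cH]36)[O:7]CC[N:5]5C`.

B: Both energies and geometries were taken from OrbMol v2, a neural network potential.

A: Walk it from the methyl group. That methyl sits on a benzene ring, fused to a six-membered ring that holds a ring oxygen, the carbonyl carbon C3 with O4, a methylene, and the carbon bearing a thiophene ring.

B: Past the thiophene comes the metal. Ir1 carries H1, N5 carries H5 and a methyl group, and an ethylene chain joins N5 to O7, closing a five-membered ring with Ir1.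

A: Which ligands does Ir1 hold?

B: The ligands of Ir1 at the start include cyclopentadienyl and an amino alkoxide. The charges drawn on the metal and on its ring cancel, and the complex is neutral. The two molecules make up a single complex at the start and at the end.

A: And what happens to them?

B: The step is the reduction of a carbonyl group by an iridium hydride and the amine bound beside it. In the drawing C3-H1 and O4-H5 form, and Ir1-H1 and N5-H5 break.

B: The forecaster was given the structures, the type of step, the method and a remark on the start, and no number. The forecaster took the metal to begin with a filled valence shell, its hydride made fairly rich by the donating ring and alkoxide. It pictured the acidified N5-H5 holding O4 through a hydrogen bond, an organised contact pair, and then a concerted, asynchronous, outer-sphere step, with H1 moving to C3 first and H5 following as negative charge built on O4. It judged the ketone only mildly electrophilic, with C3 conjugated to the aromatic ring and the ring oxygen pushing electron density in, which pushed its barrier up somewhat, while the compact ligands on iridium imposed little crowding. It weighed the new carbon-hydrogen and oxygen-hydrogen bonds against the lost carbonyl pi bond and an electron-deficient iridium, and it let donation from the amide N5 and alkoxide O7, plus probable hydrogen bonding from the new alcohol, offset much of that cost, leaving the step mildly uphill. From that uphill energy it inferred a somewhat late hydride transfer, with Ir1-H1 moderately stretched at the saddle.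

A: What did the calculation find?

B: OrbMol v2 approximates ωB97M-V/def2-TZVPD, and a small network trained at that level on like steps corrected its electronic energies.

A: And the energies?

B: Gas-phase electronic energy is meant, measured from the starting form. The step carries an activation barrier of 22.7 kcal/mol. The start is one located arrangement of the partners, in one conformer, which need not be the lowest. For the barrier the guess was 11.0 kcal/mol, 11.7 kcal/mol too low. The second minimum sits 8.8 kcal/mol above the first. On the end minus the start the forecaster gave 5.0 kcal/mol, which is 3.8 kcal/mol too low. The electronic energies include no zero-point energy, and a hydrogen moves in this step.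

A: Where are the hydrogens at the transition state?

B: The hydride still bridges metal and carbon at the saddle point, nearer to carbon, while the proton is on the move. In the reactant form Ir1-H1 is 1.59 Å, at the transition state 1.87 Å. The guess for Ir1-H1 in the transition state, 1.72 Å, proved 0.15 Å too short. C3-H1 is 1.22 Å in the transition state and 1.10 Å in the product form. For C3-H1 in the transition structure the forecast stood at 1.52 Å, 0.30 Å too long. The angle Ir1-H1-C3 is 150° in the transition state. In the reactant form N5-H5 is 1.02 Å, at the saddle point 1.22 Å. The saddle-point length of O4-H5 is left out, as the method fixes it less well. O4-H5 is 0.97 Å in the product form.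

A: And the heavy atoms around them?

B: O4-C3 stands at 1.33 Å in the transition state, against 1.22 Å in the reactant form and 1.41 Å in the product form. Ir1-N5 moves from 2.14 Å in the reactant form to 2.08 Å at the transition state and to 1.95 Å in the product form. Ir1-O7 passes from 2.04 Å through 2.00 Å at the saddle to 1.96 Å.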